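Note to self on one saddle point and the several numbers called its barrier. Start from the drawing: `COC[CH-:5][S@+:6](C)[C:3](C)(C)[CH3:9]>>COC[CH2:5][S:6]C.C[C:3](C)=[CH2:9]`.

S6 carries the formal plus charge and three carbon groups: a methyl group, C3 and C5. C5 carries the formal minus charge, one hydrogen and a methoxymethyl group. C3 is the central carbon of a tert-butyl group, with two methyl groups plus C9, itself a methyl carbon, and H9 is one of the three hydrogens on C9. So the hydrogen that moves starts on the tert-butyl group and the carbon that receives it sits on the other side of S6.

Across the arrow, the H9-C5 bond forms, H9-C9 breaks and C3-S6 breaks. The C9-C3 bond rises to a double bond. The plus on S6 and the minus on C5 are both gone, and each of the two products is neutral: `COCCSC` and `C=C(C)C`.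

The step drawn here, read from left to right, is an alpha',beta elimination of a free sulfonium ylide over five centres, the ylide carbon taking the beta hydrogen, giving an alkene and a sulfide.

That much comes from the drawing alone. The height has to come from the calculation. How high is the saddle point above the reactant? And when I write down "the barrier" of this step, which number is that: does it stay put when the energy is taken at another level on the same geometries?

What follows is electronic energy at ωB97M-V/def2-TZVP on geometries from B3LYP-D3(BJ)/def2-SVP in the gas phase, with each barrier counted from the reactant at its lowest located minimum, wherever nothing else is named. The step faces a 23.2 kcal/mol barrier in electronic energy above the reactant at its lowest located minimum at ωB97M-V/def2-TZVP//B3LYP-D3(BJ)/def2-SVP in the gas phase.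

What do the other levels give for the same structures? On the geometries optimised at B3LYP-D3(BJ)/def2-SVP, the saddle point's and those of the minima on both sides, the barrier in electronic energy above the reactant at its lowest located minimum in the gas phase comes to 13.8 kcal/mol at B3LYP-D3(BJ)/def2-SVP, 19.9 kcal/mol at M06-2X/6-311+G(d,p), 19.5 kcal/mol at M06-2X/6-31G(d) and 23.2 kcal/mol at ωB97M-V/def2-TZVP.

Two of these can be set against the level that produced the geometries. With B3LYP-D3(BJ)/def2-SVP as the reference, M06-2X/6-311+G(d,p)//B3LYP-D3(BJ)/def2-SVP gives a barrier, counted from the reactant at its lowest located minimum, that is 6.1 kcal/mol higher, in electronic energy in the gas phase. Likewise, with B3LYP-D3(BJ)/def2-SVP as the reference, M06-2X/6-31G(d)//B3LYP-D3(BJ)/def2-SVP gives a barrier, counted from the reactant at its lowest located minimum, that is 5.7 kcal/mol higher, in electronic energy in the gas phase.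

Where does the step lead? The step has a -29.5 kcal/mol reaction energy in electronic energy between the minima at the two ends of the path at ωB97M-V/def2-TZVP//B3LYP-D3(BJ)/def2-SVP in the gas phase. The path shows a -33.6 kcal/mol reaction energy in electronic energy between the minima at the two ends of the path at B3LYP-D3(BJ)/def2-SVP in the gas phase.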